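`CO[B:4](OC)[C@@H:3]1[CH:5]=[CH:9][CH:1]=[C:8]1C1OCCO1`

What goes along with the barrier when the group on C8 of this ring is swapped?

Let us start at that one position. C8 carries a group, and four groups are tried there: 1,3-dioxolan-2-yl, 3-pyridyl, methoxymethyl and 4-pyridyl. Here is the reaction of the 1,3-dioxolan-2-yl member, with its reacting atoms labelled: `CO[B:4](OC)[C@@H:3]1[CH:5]=[CH:9][CH:1]=[C:8]1C1OCCO1>>CO[B:4](OC)[C@:8]1(C2OCCO2)[CH:3]=[CH:5][CH:9]=[CH:1]1`. Read the left side slowly. The ring has five carbons and two double bonds. C3 holds the boron, B4, with its two methoxy groups, and C3 also holds a hydrogen. C8 is the ring neighbour of C3, and it bears the varied group. Now look at the right side, where B4 stands on C8.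

All four members share this change as drawn: B4-C8 forms and B4-C3 breaks, in the same step. The boron has crossed one ring bond. The double bonds of the ring shift as well: C3-C5 rises to a double bond, C1-C9 rises to a double bond, C8-C1 drops to a single bond, and C9-C5 drops to a single bond. On the right side C8 bears four groups, and the hydrogen of C3 stays where it was.

The other three reactants are `CO[B:4](OC)[C@H:3]1[CH:5]=[CH:9][CH:1]=[C:8]1c1cccnc1` for 3-pyridyl, `COC[C:8]1=[CH:1][CH:9]=[CH:5][C@@H:3]1[B:4](OC)OC` for methoxymethyl and `CO[B:4](OC)[C@H:3]1[CH:5]=[CH:9][CH:1]=[C:8]1c1ccncc1` for 4-pyridyl. Where does the difference sit? The varied group stands directly on C8, the atom that takes up the boron. B4 and its two methoxy groups appear in every member.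

As drawn, the members fall into two pairs. In the 1,3-dioxolan-2-yl and methoxymethyl members, the atom joined to C8 is a saturated carbon bearing oxygen. The 1,3-dioxolan-2-yl group is a five-membered ring, and both of its oxygens sit on the carbon that makes the attachment. The methoxymethyl group is an open chain with one oxygen on that carbon. In the 3-pyridyl and 4-pyridyl members, the atom joined to C8 is a carbon of a pyridine ring. That ring has six members, and the two groups differ in the place of its nitrogen. In 3-pyridyl, one carbon stands between the nitrogen and the attachment carbon. In 4-pyridyl, the nitrogen stands opposite the attachment carbon.

That leaves several open questions. How high is the barrier for each group? Which other quantity changes with it: the reaction energy, the lengths at the transition state, how far the bonds have come, how evenly they change, or a charge? We will take them one at a time.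

Begin with the height of the climb. Unless something else is named, an energy here is an electronic energy at ωB97M-V/def2-TZVP on geometries from B3LYP-D3(BJ)/def2-SVP in the gas phase, and a barrier is counted from the reactant at its lowest located minimum. The calculation lines the members up, in rising order of the barrier in electronic energy above the reactant at its lowest located minimum at ωB97M-V/def2-TZVP//B3LYP-D3(BJ)/def2-SVP in the gas phase: the methoxymethyl member, 17.5 kcal/mol, and the 3-pyridyl member, 18.4 kcal/mol, about the same; the 4-pyridyl member, 20.2 kcal/mol; the 1,3-dioxolan-2-yl member, 21.7 kcal/mol. The series covers a range of 4.2 kcal/mol between the lowest and the highest value of the barrier in electronic energy above the reactant at its lowest located minimum at ωB97M-V/def2-TZVP//B3LYP-D3(BJ)/def2-SVP in the gas phase in the series.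

Now the reaction energies, each member's right side against its left side. In rising order of the reaction energy in electronic energy between the separate, relaxed molecules of the two sides at ωB97M-V/def2-TZVP//B3LYP-D3(BJ)/def2-SVP in the gas phase: the methoxymethyl member, 4.9 kcal/mol; the 1,3-dioxolan-2-yl member, 6.0 kcal/mol; the 4-pyridyl member, 8.4 kcal/mol, and the 3-pyridyl member, 8.5 kcal/mol, about the same. Does the reaction energy go along with the barrier here?

Among the four members, in two of the four pairs that differ in both, the lower barrier in electronic energy above the reactant at its lowest located minimum at ωB97M-V/def2-TZVP//B3LYP-D3(BJ)/def2-SVP in the gas phase goes with the lower reaction energy between the separate, relaxed molecules of the two sides, in the other two with the higher: the two do not go one way together; in one further pair the barrier differs though the reaction energy does not.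

Next comes the transition state itself. By bond order is meant the Wiberg bond order in the IAO basis, by charge the IAO charge, at B3LYP-D3(BJ)/def2-SVP. Where on the path does it stand? The transition state is central in all four members.

How long are the two bonds to boron at that point? Take the members in the order we met them. Here B4-C8 at the transition state of the 1,3-dioxolan-2-yl member, 1.80 Å, and B4-C3, 1.83 Å, are about the same, and B4-C8 at the transition state of the 3-pyridyl member, 1.80 Å, is shorter than B4-C3, 1.87 Å. For the remaining two, B4-C8 at the transition state of the methoxymethyl member, 1.82 Å, and B4-C3, 1.80 Å, are about the same, and B4-C8 at the transition state of the 4-pyridyl member, 1.82 Å, and B4-C3, 1.85 Å, are about the same.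

How far have the two bonds come in terms of bond order? On average the two forming and breaking bonds stand at 52% of their change in bond order at the transition state of the 1,3-dioxolan-2-yl member, and on average the two forming and breaking bonds stand at 58% of their change in bond order at the transition state of the 3-pyridyl member. In the other two, on average the two forming and breaking bonds stand at 51% of their change in bond order at the transition state of the methoxymethyl member, and on average the two forming and breaking bonds stand at 53% of their change in bond order at the transition state of the 4-pyridyl member.

How evenly do they change? The optimised structures have a synchronicity of 0.93 at the transition state of the 1,3-dioxolan-2-yl member and a synchronicity of 0.97 at the transition state of the 3-pyridyl member. The remaining pair shows a synchronicity of 0.92 at the transition state of the methoxymethyl member and a synchronicity of 0.96 at the transition state of the 4-pyridyl member.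

Now the charges, beginning with the carbon that gives up the boron. On C3 the computed structures carry a charge of -0.21 e on C3 at the transition state of the 1,3-dioxolan-2-yl member and a charge of -0.19 e on C3 at the transition state of the 3-pyridyl member. The other pair carries a charge of -0.21 e on C3 at the transition state of the methoxymethyl member and a charge of -0.21 e on C3 at the transition state of the 4-pyridyl member.

And what of the carbon that bears the varied group? In rising order of the charge on C8 at the transition state: the 1,3-dioxolan-2-yl member, -0.12 e; the 4-pyridyl member, -0.08 e, and the 3-pyridyl member, -0.07 e, and the methoxymethyl member, -0.07 e, about the same.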